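`COC(OC)[C:1]1=[C:2](C#N)[C@H:4]2O[C@@H:6]1[CH:7]=[CH:9]2>>COC(OC)[C:1]#[C:2]C#N.o1[cH:4][cH:9][cH:7][cH:6]1`

`COc1ccccc1[C:1]1=[C:2](C#N)[C@H:4]2O[C@@H:6]1[CH:7]=[CH:9]2>>COc1ccccc1[C:1]#[C:2]C#N.o1[cH:4][cH:9][cH:7][cH:6]1`

Each of the two reactions drawn here, read from left to right, is a retro-Diels-Alder loss of an alkyne from a 7-oxanorbornadiene to a furan.

Between the two structures one group is exchanged, the group on C1. The dimethoxymethyl member has there a saturated carbon bearing two methoxy groups and a hydrogen atom; the 2-methoxyphenyl member has a benzene ring attached through one ring carbon, with a methoxy group on the adjacent ring carbon. Each reactant is a bicycle: a six-membered carbocycle with two carbon-carbon double bonds and an oxygen bridge across it. The atoms of that carbocycle are C1, C2, C4, C9, C7 and C6. One double bond joins C1 and C2, the other joins C7 and C9, and the bridging oxygen links C4 and C6. A cyano group stands on C2. In both reactions C4-C2 and C6-C1 break, and no new bond forms between atoms that were apart. C1-C2 rises to a triple bond. C4-C9 rises to a double bond, as does C7-C6, and C9-C7 drops to a single bond. The exchanged group sits on an atom that loses a bond, C1, and next to C2, which loses a bond as well. Each reaction gives two molecules: an alkyne, with the exchanged group and the cyano group on the two ends of the C1-C2 triple bond, and furan, which holds the bridging oxygen with C4, C9, C7 and C6.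

Which barrier is the lower is said only for gaps over 1.0 kcal/mol; electronic energy and the gas phase apply to every barrier here; the energies at both levels rest on the geometries optimised at B3LYP-D3(BJ)/def2-SVP; for either member a barrier is the height above the reactant at its lowest located minimum.

At B3LYP-D3(BJ)/def2-SVP one finds a barrier of 31.6 kcal/mol for the dimethoxymethyl member and of 33.4 kcal/mol for the 2-methoxyphenyl member; the gap is 1.8 kcal/mol, and the lower barrier is the dimethoxymethyl member's.

The dimethoxymethyl member comes to a barrier of 40.1 kcal/mol at ωB97M-V/def2-TZVP, the 2-methoxyphenyl member to one of 40.5 kcal/mol; the gap, 0.4 kcal/mol, is too close to call.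

From B3LYP-D3(BJ)/def2-SVP to ωB97M-V/def2-TZVP the dimethoxymethyl member's barrier moves by +8.5 kcal/mol and the 2-methoxyphenyl member's by +7.1 kcal/mol; the gap between the two, counted as the 2-methoxyphenyl member's barrier less the dimethoxymethyl member's, changes from +1.8 kcal/mol to +0.4 kcal/mol, by 1.4 kcal/mol.

For the 202 pairs counted in this class, which 157 reactions make up, a gap moves by 0.4 kcal/mol in the median where a barrier moves by 5.6 kcal/mol (sizes alone), and by 0.9 kcal/mol or less in eight pairs of ten; the order that is called at B3LYP-D3(BJ)/def2-SVP, in 95 pairs, stands at ωB97M-V/def2-TZVP in 73, is turned round in none and is too close to call in 22; the count takes in this pair too.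

Turning to a further pair of the class, carry the gap over from B3LYP-D3(BJ)/def2-SVP to ωB97M-V/def2-TZVP unchanged and allow 0.9 kcal/mol, which covers eight cases of ten; a single barrier is another matter: its median move, 5.6 kcal/mol, is at least twice the gap's, 0.4 kcal/mol; none of these numbers says how accurate either level is.

Worked on this pair: a move of 1.4 kcal/mol, beyond the allowance of 0.9 kcal/mol; the dimethoxymethyl member has the lower barrier at B3LYP-D3(BJ)/def2-SVP; at ωB97M-V/def2-TZVP the two are too close to call.

How often such an estimate holds was counted on some computed cases of the class; for further cases it may hold less often.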